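The frontier orbitals of the two molecules come first, and the molecules need names for that: partner A is `[CH:8]#[C:5]C(C)(C)CC`, which bears C5 and C8, and partner B is `C[B:1](Cl)[Cl:6]`, which bears B1 and Cl6.

One convention covers the energies here: unless the sentence names something else, read every energy as free energy (harmonic, 1 M) at ωB97M-V/def2-TZVP on geometries from B3LYP-D3(BJ)/def2-SVP in the gas phase and every barrier as measured from the complex of the two partners.

Partner A has the HOMO of partner A at -7.3 eV at B3LYP-D3(BJ)/def2-SVP and the LUMO of partner A at 1.3 eV at B3LYP-D3(BJ)/def2-SVP. Partner B has the HOMO of partner B at -8.4 eV at B3LYP-D3(BJ)/def2-SVP and the LUMO of partner B at -1.1 eV at B3LYP-D3(BJ)/def2-SVP. Which filled orbital lies closer to which empty one? The gap from the HOMO of partner B to the LUMO of partner A at B3LYP-D3(BJ)/def2-SVP, 9.7 eV, is larger than the gap from the HOMO of partner A to the LUMO of partner B at B3LYP-D3(BJ)/def2-SVP, 6.1 eV.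

What do these two molecules have to do to each other? The reaction as drawn is `CCC(C)(C)[C:5]#[CH:8].C[B:1](Cl)[Cl:6]>>CCC(C)(C)/[C:5](=[CH:8]/[B:1](C)Cl)[Cl:6]`. As drawn, from left to right, this step is a haloboration of an alkyne, boron and the halogen adding to one side over four centres.

Reading the labels, two bonds form, C8-B1 and C5-Cl6, and one breaks, B1-Cl6. C8 carries a hydrogen. C5 carries a quaternary carbon with two methyl groups and an ethyl group. B1 keeps its methyl group and its second chlorine. All three changes involve a single chlorine and a single boron, so the open question is how evenly they run.

Progress along the path needs a measure: by bond order is meant the Wiberg bond order in the IAO basis, by charge the IAO charge, at B3LYP-D3(BJ)/def2-SVP. The optimised structure has C8-B1 at 1.67 Å and C5-Cl6 at 2.54 Å and B1-Cl6 at 1.98 Å at the transition state.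

Which of the two bonds at boron has come further? C8-B1 is further along than B1-Cl6 at the transition state. C8-B1 stands at 66% of its change in bond order at the transition state, and B1-Cl6 stands at 37% of its change in bond order.

And the chlorine on its way to C5? C5-Cl6 stands at 19% of its change in bond order.

Where between the two ends of the path does this structure lie? On average the three forming and breaking bonds stand at 41% of their change in bond order, and the saddle point is central.

Which way has charge moved on the way there? Partner A has given up 0.38 e of charge at the transition state, and partner B has taken up 0.38 e of charge at the transition state.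

What does it cost to bend each partner into this shape? The electronic distortion energy of partner B at B3LYP-D3(BJ)/def2-SVP in the gas phase, 29.8 kcal/mol, is larger than that of partner A, 18.9 kcal/mol. Against that cost stands an electronic interaction energy of -42.2 kcal/mol between the two distorted partners at the transition state at B3LYP-D3(BJ)/def2-SVP in the gas phase.

How high is the climb from the complex? The calculation gives a barrier of 18.1 kcal/mol in free energy (harmonic, 1 M) above the complex of the two partners at ωB97M-V/def2-TZVP//B3LYP-D3(BJ)/def2-SVP in the gas phase.

And where does the step end? Beyond the saddle point comes a reaction energy of -8.0 kcal/mol in free energy (harmonic, 1 M) between the minima at the two ends of the path at ωB97M-V/def2-TZVP//B3LYP-D3(BJ)/def2-SVP in the gas phase.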